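Start with the groups on the reacting atoms in this reaction: `[CH:3]#[N+:8][CH2-:5].CO[C:4](C)=[CH2:2]>>CO[C@@:4]1(C)[CH:3]=[N:8][CH2:5][CH2:2]1`. What do you see on the left? There is a chain of three heavy atoms, C3, N8 and C5. C3 carries one hydrogen and is drawn with a triple bond to N8. N8 carries the formal positive charge and has no hydrogen at all. C5 carries two hydrogens and the formal negative charge. Nothing else hangs on that chain, so you can tell its two ends apart by their hydrogens and by the way they are drawn.

What about the second molecule? Its double bond joins C4 and C2. C4 carries a methoxy group, attached through oxygen, and a methyl group. C2 is a bare methylene end with two hydrogens. So one end of that double bond bears both substituents, and the other end bears none.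

Now, which atoms end up joined? Read it off the product, `CO[C@@:4]1(C)[CH:3]=[N:8][CH2:5][CH2:2]1`. C4 is bonded to C3, and C2 is bonded to C5. So the carbon with the methoxy and methyl groups meets the carbon with one hydrogen, and the methylene end meets the methylene end. Two bonds form in the same step: C3-C4 and C5-C2. C4-C2 drops to a single bond. The link between C3 and its nitrogen neighbour, drawn triple on the left, is drawn double on the right, and the formal charges are gone from the drawing. Count the ring in the product and you get five atoms, four carbons and one nitrogen. C4 is now a stereocentre, with methoxy, methyl, C3 and C2 around it, and C3 keeps its single hydrogen.

Energies are electronic, at B3LYP-D3(BJ)/def2-SVP; the barrier is counted from the complex of the two partners; each number in a solvent rests on single points at the gas-phase geometries and is set against the gas phase; 0.5 kcal/mol or less counts as about the same.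

For this ring closure, the calculation finds a barrier of 16.1 kcal/mol in the gas phase.

For acetonitrile, the conductor-like model raises the barrier by 1.0 kcal/mol; SMD raises it by 1.0 kcal/mol.

For toluene, the conductor-like model raises the barrier by 0.6 kcal/mol; SMD raises it by 0.3 kcal/mol: the second counts as about the same as in the gas phase.

Acetonitrile and toluene leave the barrier about where the other does, 0.4 kcal/mol apart, both in the conductor-like model.

The charges are IAO charges.

The labelled atoms are C2, C3, C4, C5 and N8, the ring atoms of the product as drawn, and at them C3-C4 and C5-C2 form and C4-C2 drops to a single bond.

The labelled atoms bear 0.13 e less charge, whatever its sign, at the transition state than at the reactant end of the path.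

In every 100 steps computed alike whose labelled atoms bear over 0.10 e less charge, signs aside, at the transition state, acetonitrile in the conductor-like model lowers the barrier in 31, raises it in 33 and leaves it about the same in 36: this step belongs to the 33 with the higher barrier; in SMD acetonitrile raises this step's barrier.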